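Begin at the reactant end of the path and ask what the drawing alone can tell. The step as drawn is `COC(=O)c1ccc(-c2cc[c:8]([N+:4]#[C-:7])cc2)cc1>>COC(=O)c1ccc(-c2cc[c:8]([C:7]#[N:4])cc2)cc1`. The step drawn here, read from left to right, is a rearrangement of an isocyanide to a nitrile.

Read the left side atom by atom. Two benzene rings are joined by a single bond. One ring carries a methyl ester group opposite that bond, and the other ring carries the reacting group at C8, also opposite that bond. N4 is bonded to C8, and C7 is bonded to N4 alone. The drawing gives N4 a formal positive charge and C7 a formal negative one. Now read the right side. C7 is bonded to C8, N4 is the terminal atom of a cyano group, and neither atom bears a formal charge. C7 and N4 remain bonded to each other on both sides of the arrow. So the drawing demands two changes: C8-C7 forms and C8-N4 breaks. The ester group and the bond between the rings appear the same on both sides, and they stay out of the story.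

Two drawn ends say nothing about the way between them. What has to be known? Where on the path does the transition state stand? Do the two bonds change together or one after the other? How high is the barrier, and what separates the two ends in energy? Each question needs a number, and each number needs its terms. The level is B3LYP-D3(BJ)/def2-SVP in the gas phase and the energies are given in electronic energy, unless something else is named; a barrier is counted from the minimum at the reactant end of the path. The bond orders are of Wiberg's kind, in the IAO basis.

The atom to watch is C8, and the two distances to watch run from C8 to C7 and from C8 to N4. One sample of them comes from inside the stretch where the changes happen. At 50% of the stretch of the path in which the bonds change the electronic energy at B3LYP-D3(BJ)/def2-SVP in the gas phase is 40.2 kcal/mol above the minimum at the reactant end of the path, with C8-C7 at 1.73 Å (bond order 0.52), C8-N4 at 1.64 Å (0.63).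

A single point proves nothing about the summit, so the next thing to ask is where the summit stands. The transition state lies at 63% of the stretch of the path in which the bonds change. That place has a height, and a careful reader asks for it next. The climb comes out as a barrier of 42.0 kcal/mol in electronic energy above the minimum at the reactant end of the path at B3LYP-D3(BJ)/def2-SVP in the gas phase, with a barrier of 37.2 kcal/mol in electronic energy above the minimum at the reactant end of the path at ωB97M-V/def2-TZVP//B3LYP-D3(BJ)/def2-SVP in the gas phase beside it.

Does that place count as early or late? Judged by how far the bond changes have come, the transition state is late.

Now the sequence, the question the drawing left open. Each bond has its own mark on the path: C8-C7 is half changed at 53% of the stretch of the path in which the bonds change, and C8-N4 is half changed at 57% of that stretch. How many stages does the path have? Along the path the bonds change in one stage.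

One more look at the same two distances remains, at a point beyond the summit. At 98% of the stretch of the path in which the bonds change the electronic energy at B3LYP-D3(BJ)/def2-SVP in the gas phase is 22.2 kcal/mol above the minimum at the reactant end of the path, with C8-C7 at 1.48 Å (bond order 1.00), C8-N4 at 2.20 Å (0.05). At 98% of that stretch the path is not yet at its end: the energy there lies 41.5 kcal/mol above the minimum at the product end of the path. The calculation finds a reaction energy in electronic energy between the minima at the two ends of the path at B3LYP-D3(BJ)/def2-SVP in the gas phase that comes to -19.3 kcal/mol.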